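`C/[N:2]=[C:5](\O)N[O:7][CH:4]=O`

The bonds to be made and broken, C4-N2, C5-O7 and C4-O7, stand in the reaction `C/[N:2]=[C:5](\O)N[O:7][CH:4]=O>>C[N:2]([CH:4]=O)[C@:5]1(O)N[O:7]1`. Sorted by what happens to the bonds, this step stands with steps that start from one molecule, from a public data set, recomputed alike, in which likewise a carbon-nitrogen bond forms, a carbon-oxygen bond forms, a carbon-oxygen bond breaks and a carbon-nitrogen double bond becomes a single bond. Membership goes by the changing bonds and by which of them share an atom, not by what else the molecule bears; the largest member has 9 non-hydrogen atoms. The reactant is an open chain. At one end, a methyl group sits on N2, and N2 is double-bonded to C5. C5 bears a hydroxyl group and a nitrogen that carries one hydrogen. That nitrogen is bonded to O7, and O7 is bonded to C4, the carbon of a formyl group, which holds one hydrogen and a doubly bonded oxygen. O7 is the link between the formyl group and the rest of the chain, and N2 is the atom that receives the formyl group. The C4-O7 bond breaks and the C4-N2 bond forms, so the formyl group passes from oxygen to nitrogen. The C5-O7 bond forms, and C5-N2 drops to a single bond. At the saddle point, the reacting atoms C4, N2, C5 and O7 form a ring of four atoms. The product holds a new three-membered ring of C5, O7 and the nitrogen between them. C5, a stereocentre as drawn, now bears the hydroxyl group and N2, while N2 bears the methyl group and the formyl group. Barriers from the minimum at the reactant end of the path, in electronic energy, in the gas phase, on geometries optimised at B3LYP-D3(BJ)/def2-SVP. This step's barrier is 48.8 kcal/mol at M06-2X/def2-TZVP and 45.1 kcal/mol at ωB97M-V/def2-TZVP: it moves by -3.7 kcal/mol. For that change the class's median is -2.6 kcal/mol over 74 steps computed alike; eight of ten lie between -3.7 kcal/mol and -1.8 kcal/mol; this step lies at the lower edge of that span. What carries over to a next step computed alike is the barrier at M06-2X/def2-TZVP plus the class's median, with an allowance of 1.1 kcal/mol, as an estimate of the barrier at ωB97M-V/def2-TZVP: it held in eight of ten or more of these steps. For this step the sum of 48.8 kcal/mol and the median is 46.2 kcal/mol; the barrier at ωB97M-V/def2-TZVP is 45.1 kcal/mol, 1.1 kcal/mol away, within the allowance; without the median the distance is 3.7 kcal/mol. This step is itself among the 74 steps counted.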